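What sits on the reacting atoms before anything moves? The step as drawn is `CCC[N-:4]/[N+:5](C)=[N:3]/C.C[CH:2]=[CH2:8]>>CCC[N:4]1[N:5](C)[N:3](C)[C@H:2](C)[CH2:8]1`. In the three-nitrogen partner `CCC[N-:4]/[N+:5](C)=[N:3]/C`, N4 carries a propyl group and a formal negative charge, N5 carries a methyl group and a formal positive charge, and N3 carries a methyl group and a double bond to N5. In the alkene `[CH2:8]=[CH:2]C`, C2 bears the methyl group and C8 is the methylene end. The step drawn here, read from left to right, is a 1,3-dipolar cycloaddition of an azimine to an alkene. Which bonds must change? N3-C2 and N4-C8 form, and the drawn product holds a ring of five atoms.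

What could be foreseen from this alone? The forecaster thought the alkene was not strongly activated. The forecaster assumed that alkyl groups on every nitrogen made the dipole rather electron-rich. The forecaster judged the frontier orbital match to be only moderate. It expected a further electronic cost from distorting the dipole and the alkene toward the ring. For the overall energy, the forecaster reasoned that two sigma bonds would replace two pi bonds, one of them a weak nitrogen-nitrogen pi bond. It expected the charge separation of the dipole to be relieved in the neutral ring. The lost delocalization and the cost of the ring should offset this only partly.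

Any number needs a convention first. The setting, unless another is named: electronic energy, ωB97M-V/def2-TZVP//B3LYP-D3(BJ)/def2-SVP, the gas phase, with a barrier measured from the separated molecules.

How high is the saddle point, then? The calculation arrives at a barrier that comes to 18.7 kcal/mol in electronic energy above the separated molecules at ωB97M-V/def2-TZVP//B3LYP-D3(BJ)/def2-SVP in the gas phase. The blind forecast of 16.0 kcal/mol for the barrier in electronic energy above the separated molecules at ωB97M-V/def2-TZVP//B3LYP-D3(BJ)/def2-SVP in the gas phase came out 2.7 kcal/mol too low.

Is that the only figure that can be called the barrier? Zero-point energy brings a barrier that comes to 20.5 kcal/mol in electronic energy with zero-point energy above the separated molecules at ωB97M-V/def2-TZVP//B3LYP-D3(BJ)/def2-SVP in the gas phase. Enthalpy comes next, with a barrier that comes to 19.8 kcal/mol in enthalpy above the separated molecules at ωB97M-V/def2-TZVP//B3LYP-D3(BJ)/def2-SVP in the gas phase. Free energy yields a barrier that comes to 33.4 kcal/mol in free energy (harmonic, 1 atm) above the separated molecules at ωB97M-V/def2-TZVP//B3LYP-D3(BJ)/def2-SVP in the gas phase. A change of standard state yields a barrier that comes to 31.6 kcal/mol in free energy (harmonic, 1 M) above the separated molecules at ωB97M-V/def2-TZVP//B3LYP-D3(BJ)/def2-SVP in the gas phase.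

How are the soft vibrations treated? In the treatment after Grimme, each vibration's entropy lies between that of a harmonic oscillator and that of a free rotor, closer to the rotor the softer the vibration, while zero-point energy and enthalpy stay harmonic. That treatment gives a barrier that comes to 33.6 kcal/mol in free energy (low modes after Grimme, 1 atm) above the separated molecules at ωB97M-V/def2-TZVP//B3LYP-D3(BJ)/def2-SVP in the gas phase. With the change of standard state, the figure is a barrier that comes to 31.7 kcal/mol in free energy (low modes after Grimme, 1 M) above the separated molecules at ωB97M-V/def2-TZVP//B3LYP-D3(BJ)/def2-SVP in the gas phase.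

What happens on the same geometries at other levels? Level after level on the same structures (the saddle point and the minima on both sides, from B3LYP-D3(BJ)/def2-SVP), the barrier in electronic energy above the separated molecules in the gas phase reads 14.4 kcal/mol at B3LYP-D3(BJ)/def2-SVP, 13.4 kcal/mol at PBE0-D3(BJ)/def2-SVP, 20.6 kcal/mol at ωB97X-D/def2-TZVP and 18.7 kcal/mol at ωB97M-V/def2-TZVP. Two comparisons with the level of the geometry remain. Going from B3LYP-D3(BJ)/def2-SVP to PBE0-D3(BJ)/def2-SVP//B3LYP-D3(BJ)/def2-SVP, in electronic energy in the gas phase, moves the barrier, counted from the separated molecules, by 1.0 kcal/mol: the two values count as about the same. Going from B3LYP-D3(BJ)/def2-SVP to ωB97X-D/def2-TZVP//B3LYP-D3(BJ)/def2-SVP, in electronic energy in the gas phase, raises the barrier, counted from the separated molecules, by 6.2 kcal/mol.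

Where does the step lead? The path ends with a reaction energy of -30.2 kcal/mol in electronic energy between the minima at the two ends of the path at ωB97M-V/def2-TZVP//B3LYP-D3(BJ)/def2-SVP in the gas phase. The geometry's own level gives a reaction energy of -25.1 kcal/mol in electronic energy between the minima at the two ends of the path at B3LYP-D3(BJ)/def2-SVP in the gas phase. The two sides as free molecules show a reaction energy of -35.7 kcal/mol in electronic energy between the separate, relaxed molecules of the two sides at ωB97M-V/def2-TZVP//B3LYP-D3(BJ)/def2-SVP in the gas phase. The blind forecast of -39.0 kcal/mol for the reaction energy in electronic energy between the separate, relaxed molecules of the two sides at ωB97M-V/def2-TZVP//B3LYP-D3(BJ)/def2-SVP in the gas phase came out 3.3 kcal/mol too low.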